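`C[CH2:7][C@H:9](C#N)[O:2][C:3](C)=[O:5]>>C/[CH:7]=[CH:9]\C#N.C[C:3](=[O:2])[OH:5]`

`C[C:3](=[O:5])[O:2][C@@H:9](C#N)[CH2:7]C(F)(F)F>>C[C:3]([OH:5])=[O:2].N#C/[CH:9]=[CH:7]\C(F)(F)F`

Taken from left to right as drawn, each of the two reactions is an ester pyrolysis (syn elimination of an acid from a carboxylic or carbonic ester).

Both reactions start from one acetate ester and end in two molecules. On the left-hand side of each, O2 links C9 to the carbonyl carbon C3, C3 carries a double bond to O5, and C9 is bonded to a cyano group and to C7, which bears H7. On the right-hand side of each stand acetic acid and an alkene nitrile, with the cyano group on C9. The right-hand side has the new H7-O5 bond, and C7-C9 rises to a double bond. O2-C3 also rises to a double bond, and C3-O5 drops to a single bond. The H7-C7 and C9-O2 bonds are gone. The one group changed between the two reactions is the group on C7: a methyl group in the methyl member, a trifluoromethyl group in the trifluoromethyl member. On the left-hand side this group sits directly on C7, an atom whose bonds change, and one bond away from C9. On the right-hand side it sits on C7, at one end of the C7-C9 double bond of the alkene nitrile.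

Either member's reaction energy is a difference between the separate, relaxed molecules of the two sides: right-hand side less left-hand side; gas phase and electronic energy are common to the four reaction energies; two reaction energies within 1.0 kcal/mol of each other are too close to call; otherwise the more negative one is named as the lower; reactants and products keep the structures optimised at B3LYP-D3(BJ)/def2-SVP, at whichever level their energy is computed.

The reaction energies at B3LYP/def2-SVP are 8.0 kcal/mol (the methyl member) and 15.3 kcal/mol (the trifluoromethyl member); the methyl member's reaction energy is the lower of the two, by 7.3 kcal/mol.

At B3LYP-D3(BJ)/def2-SVP the methyl member shows a reaction energy of 12.3 kcal/mol, the trifluoromethyl member one of 19.8 kcal/mol; the two differ by 7.5 kcal/mol, with the methyl member the lower.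

Run the trifluoromethyl member's reaction forwards and the methyl member's backwards, on paper: the energy of that exchange is the trifluoromethyl member's reaction energy less the methyl member's.

The step from B3LYP/def2-SVP to B3LYP-D3(BJ)/def2-SVP changes the reaction energy of the methyl member by +4.3 kcal/mol and that of the trifluoromethyl member by +4.5 kcal/mol; the difference reads +7.3 kcal/mol at B3LYP/def2-SVP and +7.5 kcal/mol at B3LYP-D3(BJ)/def2-SVP and so changes by 0.2 kcal/mol.

Within the class (204 counted pairs from 220 reactions), a reaction energy shifts by 4.7 kcal/mol in the median, a difference by 0.4 kcal/mol (sizes only); eight in ten differences change by 1.3 kcal/mol at most; a lower member is named at B3LYP/def2-SVP in 129 pairs; at B3LYP-D3(BJ)/def2-SVP that member stays lower in 117, gives way in none, and the call is too close in 12; this pair is one of the pairs counted for the class.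

Given a further pair from this class, the difference at B3LYP-D3(BJ)/def2-SVP can be put equal to the one at B3LYP/def2-SVP, a rule that is off by 1.3 kcal/mol or less eight times out of ten; the lower member stays the lower in 117 of 129 pairs that can be ranked; a difference changes by 0.4 kcal/mol in the median, a reaction energy on its own shifts by 4.7 kcal/mol: at least twice as much; whether either level is right in itself, these counts do not say.

This pair: a change of 0.2 kcal/mol in the difference, within the 1.3 kcal/mol that covers eight pairs in ten; the methyl member stays the lower member, at B3LYP/def2-SVP and at B3LYP-D3(BJ)/def2-SVP.

How often such an estimate holds was counted on some computed cases of the class; for further cases it may hold less often.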